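The step as drawn: `C[C:9]([O:7][C@@H:2](Oc1ccccc1)[CH:8]=[CH2:6])=[CH2:4]>>C[C:9](=[O:7])[CH2:4][CH2:6]/[CH:8]=[CH:2]/Oc1ccccc1`. C2 carries a phenoxy group and a hydrogen, and it is bonded to O7 and to C8, the inner carbon of a vinyl group whose methylene end is C6. On its other side O7 is bonded to C9, which bears a methyl group and a double bond to the methylene end C4. As drawn, from left to right, this step is a Claisen-type [3,3]-sigmatropic rearrangement of an allyl vinyl or allyl aryl ether, sulfide or amine. Reading across the arrow, C4-C6 forms and O7-C2 breaks. C9-O7 rises to a double bond, C2-C8 rises to a double bond, C4-C9 drops to a single bond and C8-C6 drops to a single bond. The phenoxy group stays on C2, and the methyl group stays on C9. At the transition state the reacting atoms form a ring of six atoms, in a boat.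

How high is that saddle point above the reactant? And how far does the number move when the kind of energy changes?

Energies are given in electronic energy at ωB97M-V/def2-TZVP//B3LYP-D3(BJ)/def2-SVP in the gas phase and a barrier is counted from the reactant at its lowest located minimum, unless something else is named. On that footing the calculation gives a barrier of 32.6 kcal/mol in electronic energy above the reactant at its lowest located minimum at ωB97M-V/def2-TZVP//B3LYP-D3(BJ)/def2-SVP in the gas phase. Zero-point energy is the first correction, and the step then has a barrier of 31.1 kcal/mol in electronic energy with zero-point energy above the reactant at its lowest located minimum at ωB97M-V/def2-TZVP//B3LYP-D3(BJ)/def2-SVP in the gas phase. Enthalpy comes next, with a barrier of 30.9 kcal/mol in enthalpy above the reactant at its lowest located minimum at ωB97M-V/def2-TZVP//B3LYP-D3(BJ)/def2-SVP in the gas phase. For free energy the computed value is a barrier of 31.8 kcal/mol in free energy (harmonic, 1 atm) above the reactant at its lowest located minimum at ωB97M-V/def2-TZVP//B3LYP-D3(BJ)/def2-SVP in the gas phase. Going from electronic energy to free energy (harmonic, 1 atm) at B3LYP-D3(BJ)/def2-SVP in the gas phase moves the barrier, counted from the reactant at its lowest located minimum, by 0.8 kcal/mol: the two values count as about the same.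

Now the soft vibrations. The treatment after Grimme gives each vibration an entropy between that of a harmonic oscillator and that of a free rotor, the closer to the rotor the softer the vibration, and it leaves zero-point energy and enthalpy harmonic. With it the saddle point has a barrier of 31.5 kcal/mol in free energy (low modes after Grimme, 1 atm) above the reactant at its lowest located minimum at ωB97M-V/def2-TZVP//B3LYP-D3(BJ)/def2-SVP in the gas phase.

The standard state comes next. In the harmonic treatment the switch gives a barrier of 31.8 kcal/mol in free energy (harmonic, 1 M) above the reactant at its lowest located minimum at ωB97M-V/def2-TZVP//B3LYP-D3(BJ)/def2-SVP in the gas phase. In the treatment after Grimme the same switch gives a barrier of 31.5 kcal/mol in free energy (low modes after Grimme, 1 M) above the reactant at its lowest located minimum at ωB97M-V/def2-TZVP//B3LYP-D3(BJ)/def2-SVP in the gas phase.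

Now the far end of the step. The path closes with a reaction energy of -21.2 kcal/mol in electronic energy between the minima at the two ends of the path at B3LYP-D3(BJ)/def2-SVP in the gas phase. The final figure is a reaction energy of -20.7 kcal/mol in electronic energy between the minima at the two ends of the path at ωB97M-V/def2-TZVP//B3LYP-D3(BJ)/def2-SVP in the gas phase.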